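`FC(F)(F)c1ccc(/[CH:8]=[CH:1]/[O:3][CH2:5][C:6]#[CH:2])cc1>>FC(F)(F)c1ccc([C@@H:8]([CH:2]=[C:6]=[CH2:5])[CH:1]=[O:3])cc1`

`CCOC(=O)/[CH:8]=[CH:1]/[O:3][CH2:5][C:6]#[CH:2]>>CCOC(=O)[C@H:8]([CH:2]=[C:6]=[CH2:5])[CH:1]=[O:3]`

The two reactions shown share their class: either one, taken from left to right as drawn, is a propargyl Claisen-type [3,3]-sigmatropic rearrangement to an allene.

The 4-(trifluoromethyl)phenyl member and the ethoxycarbonyl member share one chain of six atoms: C8, C1, O3, C5, C6 and C2. On the left-hand side of each stands an open-chain ether. O3 carries a vinyl unit through C1, whose double bond joins it to C8, and a propargyl unit through C5, which ends in the alkyne C6-C2 with a hydrogen on C2. On the right-hand side of each stands a molecule with an aldehyde and an allene. C1 is the carbonyl carbon with O3 as its oxygen, while C2, C6 and C5 make up the allene, with C5 as a methylene end.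

The right-hand side has a bond that the left-hand side lacks: C8-C2, which joins the two ends of the chain. O3-C5 is gone. The drawn bond orders differ as well. C1-O3, single on the left, is double on the right, and so is C5-C6. C8-C1, double on the left, is single on the right. C6-C2, triple on the left, is double on the right.

One group is changed between the members, and it is the group on C8: a substituted phenyl ring in the 4-(trifluoromethyl)phenyl member, an ester group in the ethoxycarbonyl member. It sits directly on C8 on both sides, an atom whose bonds change, and is bonded through a ring carbon in the one and through the carbonyl carbon in the other.

Two reaction energies within 1.0 kcal/mol of each other are too close to call; otherwise the more negative one is named as the lower; the four numbers rest on the structures optimised at B3LYP-D3(BJ)/def2-SVP; one definition serves both members: right-hand side less left-hand side, taken between the reactant and the product, each at its lowest located minimum; the reaction energies compared are electronic ones, for the gas phase.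

The 4-(trifluoromethyl)phenyl member's reaction energy at M06-2X/def2-TZVP amounts to -15.8 kcal/mol, the ethoxycarbonyl member's to -12.4 kcal/mol: the 4-(trifluoromethyl)phenyl member is lower in reaction energy by 3.4 kcal/mol.

At ωB97M-V/def2-TZVP the reaction energy of the 4-(trifluoromethyl)phenyl member is -19.5 kcal/mol and that of the ethoxycarbonyl member -15.7 kcal/mol; the difference comes to 3.8 kcal/mol, and the lower value belongs to the 4-(trifluoromethyl)phenyl member.

The difference, the ethoxycarbonyl member's reaction energy less the 4-(trifluoromethyl)phenyl member's, is itself a reaction energy: that of a formal exchange, the ethoxycarbonyl member's reaction run forwards and the 4-(trifluoromethyl)phenyl member's run backwards.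

The shifts from M06-2X/def2-TZVP to ωB97M-V/def2-TZVP are -3.7 kcal/mol (the 4-(trifluoromethyl)phenyl member) and -3.3 kcal/mol (the ethoxycarbonyl member): the difference goes from +3.4 kcal/mol to +3.8 kcal/mol, a change of 0.4 kcal/mol.

For 79 pairs from 54 reactions of the class, 0.3 kcal/mol is the median size of a difference's change, 3.3 kcal/mol that of a reaction energy's shift; in eight pairs out of ten the change is 0.5 kcal/mol or less; a lower member is named at M06-2X/def2-TZVP in 70 pairs; at ωB97M-V/def2-TZVP that member stays lower in 69, gives way in none, and the call is too close in 1; this pair was itself counted.

Looking ahead to the next pair of this class, the difference at M06-2X/def2-TZVP is kept as the estimate at ωB97M-V/def2-TZVP, with 0.5 kcal/mol either way covering eight cases out of ten; of the 70 ranked pairs the ranking survives in 69; single reaction energies are shifted at least twice as much, 3.3 kcal/mol against 0.3 kcal/mol in the median; what is measured is the change of level, not the error of either level.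

In this pair the difference changes by 0.4 kcal/mol, within the rule's 0.5 kcal/mol; at M06-2X/def2-TZVP as at ωB97M-V/def2-TZVP, the lower reaction energy belongs to the 4-(trifluoromethyl)phenyl member.

How often such an estimate holds was counted on some computed cases of the class; for further cases it may hold less often.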